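`CO[C:3]1=[C:1](OC)[C@H:5](C2CC2)[C:2]1=O`

Both reactions start from a four-membered ring with a carbonyl group and two methoxy groups on it. C3 and C1 carry the methoxy groups and are joined by the ring double bond, C2 carries the carbonyl oxygen, and C5 carries a hydrogen. Both reactions open this ring in the same way, drawn here for the cyclopropyl member: `CO[C:3]1=[C:1](OC)[C@H:5](C2CC2)[C:2]1=O>>CO[C:3](/[C:1](OC)=[CH:5]/C1CC1)=[C:2]=O`. C2-C5 breaks, C3-C1 drops to a single bond, and C2-C3 and C1-C5 each rise to a double bond.

What differs between the two reactions, and where does it sit? Only the group on C5 differs: cyclopropyl in one member and 2-furyl in the other, `CO[C:3]1=[C:1](OC)[C@H:5](c2ccco2)[C:2]1=O`. C5 is itself a reacting atom, one end of the bond that is lost. This leaves three questions open. What happens to the barrier? What happens at the transition state? Where does the step end?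

Take the barrier. Unless the sentence names something else, read every energy as electronic energy at ωB97M-V/def2-TZVP on geometries from B3LYP-D3(BJ)/def2-SVP in the gas phase and every barrier as measured from the minimum at the reactant end of the path. In the calculation, from the cyclopropyl member to the 2-furyl member the barrier in electronic energy above the minimum at the reactant end of the path at ωB97M-V/def2-TZVP//B3LYP-D3(BJ)/def2-SVP in the gas phase goes down by 3.4 kcal/mol, from 29.8 kcal/mol to 26.4 kcal/mol.

Now the transition states, beginning with the bond that breaks. C5 stands at one end of C2-C5 and bears the group that was changed. How long has this bond become in each member? C2-C5 at the transition state of the cyclopropyl member, 2.23 Å, and that bond at the transition state of the 2-furyl member, 2.22 Å, are about the same.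

Where does each transition state stand between the two ends of the path? Bond orders are Wiberg bond orders in the IAO basis, at B3LYP-D3(BJ)/def2-SVP. For this pair, the transition state is late in both members.

Where does the step end? In both members the ring is gone, and the open chain has C2 bound to its oxygen and to C3. The two ends of each path compare as follows: the reaction energy in electronic energy between the minima at the two ends of the path at ωB97M-V/def2-TZVP//B3LYP-D3(BJ)/def2-SVP in the gas phase for the cyclopropyl member, 18.6 kcal/mol, is higher than that for the 2-furyl member, 15.2 kcal/mol.

One question remains: how does the barrier read at the level that supplied the geometries? The cyclopropyl member has a barrier of 25.3 kcal/mol in electronic energy above the minimum at the reactant end of the path at B3LYP-D3(BJ)/def2-SVP in the gas phase for the cyclopropyl member. The 2-furyl member has a barrier of 20.3 kcal/mol in electronic energy above the minimum at the reactant end of the path at B3LYP-D3(BJ)/def2-SVP in the gas phase for the 2-furyl member.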